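The bonds that have to be made and broken can be read off the labels of `Cl[C:2]1=[CH:1][CH:4]=[CH:5]C1.FC(F)[CH:8]=[O:7]>>FC(F)[C@H:8]1[C@@:2]2(Cl)C[C@H:5]([CH:4]=[CH:1]2)[O:7]1`. C2-C8 forms, and C5-O7 forms. C8-O7 drops to a single bond. C2-C1 and C4-C5 each drop to a single bond, and C1-C4 rises to a double bond. Let us put the partners on the board one at a time. The diene `Cl[C:2]1=[CH:1][CH:4]=[CH:5]C1` is a ring of five atoms, with the chlorine on C2 and a methylene carbon joining C2 to C5. The heterodienophile `[O:7]=[CH:8]C(F)F` carries the difluoromethyl group on C8. In the product `FC(F)[C@@H:8]1[O:7][C@H:5]2[CH:4]=[CH:1][C@:2]1(Cl)C2`, C8 is bonded to C2, O7 is bonded to C5, and the chlorine still stands on C2. The step drawn here, read from left to right, is a hetero-Diels-Alder reaction of a diene with a heterodienophile.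

At the saddle point the reacting atoms form a ring of six atoms, and the shape is exo. We have that saddle point and the minima on both sides as optimised at B3LYP-D3(BJ)/def2-SVP. Every other level we take up is a single point on those geometries. So let us write our questions down. How high is the barrier at each level? What does going from the geometry's own level to each of the others do to that number? And what reaction energy stands at each level? The setting, unless another is named: electronic energy, B3LYP-D3(BJ)/def2-SVP, the gas phase, with a barrier measured from the separated molecules.

We take the shifts one level at a time, and we begin with B3LYP/6-31G(d). From B3LYP-D3(BJ)/def2-SVP to B3LYP/6-31G(d)//B3LYP-D3(BJ)/def2-SVP the barrier, counted from the separated molecules, rises by 7.1 kcal/mol; both barriers are in electronic energy in the gas phase. Its neighbour by name is B3LYP-D3(BJ)/6-31G(d). From B3LYP-D3(BJ)/def2-SVP to B3LYP-D3(BJ)/6-31G(d)//B3LYP-D3(BJ)/def2-SVP the barrier, counted from the separated molecules, moves by 0.8 kcal/mol: the two values count as about the same; both barriers are in electronic energy in the gas phase. Now we go back to the basis set of the geometry's own level and take another functional, PBE0-D3(BJ)/def2-SVP. From B3LYP-D3(BJ)/def2-SVP to PBE0-D3(BJ)/def2-SVP//B3LYP-D3(BJ)/def2-SVP the barrier, counted from the separated molecules, falls by 2.4 kcal/mol; both barriers are in electronic energy in the gas phase. The next functional on that basis set is in ωB97X-D/def2-SVP. From B3LYP-D3(BJ)/def2-SVP to ωB97X-D/def2-SVP//B3LYP-D3(BJ)/def2-SVP the barrier, counted from the separated molecules, rises by 4.0 kcal/mol; both barriers are in electronic energy in the gas phase.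

Now the barriers themselves, in that same order of levels. Keeping the structures of the saddle point and of the minima on both sides as B3LYP-D3(BJ)/def2-SVP gave them, the barrier in electronic energy above the separated molecules in the gas phase is 12.9 kcal/mol at B3LYP-D3(BJ)/def2-SVP, 20.0 kcal/mol at B3LYP/6-31G(d), 12.1 kcal/mol at B3LYP-D3(BJ)/6-31G(d), 14.0 kcal/mol at M06-2X/6-31G(d), 10.5 kcal/mol at PBE0-D3(BJ)/def2-SVP and 16.9 kcal/mol at ωB97X-D/def2-SVP.

That leaves the far end of the path, and we keep the same order of levels on the board. The calculation gives a -15.3 kcal/mol reaction energy at B3LYP-D3(BJ)/def2-SVP in the gas phase, in electronic energy, between the separate, relaxed molecules of the two sides. Next to it stand a -8.4 kcal/mol reaction energy at B3LYP/6-31G(d)//B3LYP-D3(BJ)/def2-SVP in the gas phase, in electronic energy, between the separate, relaxed molecules of the two sides and a -15.8 kcal/mol reaction energy at B3LYP-D3(BJ)/6-31G(d)//B3LYP-D3(BJ)/def2-SVP in the gas phase, in electronic energy, between the separate, relaxed molecules of the two sides. Then comes a -22.2 kcal/mol reaction energy at M06-2X/6-31G(d)//B3LYP-D3(BJ)/def2-SVP in the gas phase, in electronic energy, between the separate, relaxed molecules of the two sides. The row closes with a -23.5 kcal/mol reaction energy at PBE0-D3(BJ)/def2-SVP//B3LYP-D3(BJ)/def2-SVP in the gas phase, in electronic energy, between the separate, relaxed molecules of the two sides and a -19.3 kcal/mol reaction energy at ωB97X-D/def2-SVP//B3LYP-D3(BJ)/def2-SVP in the gas phase, in electronic energy, between the separate, relaxed molecules of the two sides.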